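How high is the barrier of this step, and what does that number depend on?

Let us begin with the drawing: `CC(C)(c1ccco1)[CH:1]=[O+:2][BH3-:9]>>CC(C)(c1ccco1)[CH2:1][O:2][BH2:9]`. C1 carries one hydrogen of its own and a quaternary carbon, which holds two methyl groups and a furan ring. O2 is double-bonded to C1, bears the formal positive charge and is bonded to B9. B9 bears the formal negative charge and three hydrogens, one of them H9. Reading across the arrow, the H9-C1 bond forms, the B9-H9 bond breaks, and C1-O2 drops to a single bond.

The step drawn here, read from left to right, is a hydride shift from boron to carbon in the Lewis adduct of a borane and a carbonyl compound.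

The forecaster reasoned that coordination to boron left C1 strongly electrophilic. The climb should come from stretching the boron-hydrogen bond and bending H9 over toward carbon. The forecaster expected the strong new carbon-hydrogen bond to help pay for that climb. It reasoned that a weak boron-hydrogen bond and a carbon-oxygen pi bond would be traded for a strong carbon-hydrogen bond and a very strong boron-oxygen bond. Removing the charge separation of the complex should also favour the product.

Let us agree on the terms: what follows is electronic energy at ωB97M-V/def2-TZVP on geometries from B3LYP-D3(BJ)/def2-SVP in the gas phase wherever nothing else is named, with each barrier counted from the reactant at its lowest located minimum. For this step, the calculation gives a barrier in electronic energy above the reactant at its lowest located minimum at ωB97M-V/def2-TZVP//B3LYP-D3(BJ)/def2-SVP in the gas phase that comes to 13.7 kcal/mol. The blind forecast of 13.0 kcal/mol for the barrier in electronic energy above the reactant at its lowest located minimum at ωB97M-V/def2-TZVP//B3LYP-D3(BJ)/def2-SVP in the gas phase was 0.7 kcal/mol too low, which counts as a hit.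

Now ask where the count begins. The minimum at the reactant end of the path is a starting point of its own. From there we have a barrier in electronic energy above the minimum at the reactant end of the path at ωB97M-V/def2-TZVP//B3LYP-D3(BJ)/def2-SVP in the gas phase that comes to 13.5 kcal/mol.

Next, keep the geometries and change the method. On the geometries optimised at B3LYP-D3(BJ)/def2-SVP, the saddle point's and those of the minima on both sides, the barrier in electronic energy above the reactant at its lowest located minimum in the gas phase comes to 15.1 kcal/mol at B3LYP-D3(BJ)/def2-SVP, 14.4 kcal/mol at B3LYP-D3(BJ)/6-31G(d), 13.3 kcal/mol at M06-2X/6-311+G(d,p), 13.8 kcal/mol at ωB97X-D/def2-TZVP and 13.7 kcal/mol at ωB97M-V/def2-TZVP. Now take the methods one at a time against the level of the geometry. Going from B3LYP-D3(BJ)/def2-SVP to B3LYP-D3(BJ)/6-31G(d)//B3LYP-D3(BJ)/def2-SVP, in electronic energy in the gas phase, moves the barrier, counted from the reactant at its lowest located minimum, by 0.7 kcal/mol, which counts as about the same. Next, going from B3LYP-D3(BJ)/def2-SVP to M06-2X/6-311+G(d,p)//B3LYP-D3(BJ)/def2-SVP, in electronic energy in the gas phase, lowers the barrier, counted from the reactant at its lowest located minimum, by 1.8 kcal/mol. Likewise, going from B3LYP-D3(BJ)/def2-SVP to ωB97X-D/def2-TZVP//B3LYP-D3(BJ)/def2-SVP, in electronic energy in the gas phase, lowers the barrier, counted from the reactant at its lowest located minimum, by 1.3 kcal/mol.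

One thing remains to vary: the medium. Going from the gas phase to a conductor-like polarizable continuum model of acetonitrile at B3LYP-D3(BJ)/def2-SVP, in electronic energy, raises the barrier, counted from the reactant at its lowest located minimum, by 3.5 kcal/mol. Then, going from the gas phase to the SMD (solvation model based on density) continuum model of acetonitrile at B3LYP-D3(BJ)/def2-SVP, in electronic energy, raises the barrier, counted from the reactant at its lowest located minimum, by 4.0 kcal/mol. Moving to the other solvent, going from the gas phase to a conductor-like polarizable continuum model of toluene at B3LYP-D3(BJ)/def2-SVP, in electronic energy, raises the barrier, counted from the reactant at its lowest located minimum, by 1.9 kcal/mol. Finally, going from the gas phase to the SMD (solvation model based on density) continuum model of toluene at B3LYP-D3(BJ)/def2-SVP, in electronic energy, raises the barrier, counted from the reactant at its lowest located minimum, by 1.8 kcal/mol.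

So where does the step lead? This step has a reaction energy of -38.9 kcal/mol in electronic energy between the minima at the two ends of the path at ωB97M-V/def2-TZVP//B3LYP-D3(BJ)/def2-SVP in the gas phase. The path also shows a reaction energy of -37.9 kcal/mol in electronic energy between the minima at the two ends of the path at B3LYP-D3(BJ)/def2-SVP in the gas phase. The calculation adds a reaction energy of -40.4 kcal/mol in electronic energy between the separate, relaxed molecules of the two sides at ωB97M-V/def2-TZVP//B3LYP-D3(BJ)/def2-SVP in the gas phase. The blind forecast of -38.0 kcal/mol for the reaction energy in electronic energy between the separate, relaxed molecules of the two sides at ωB97M-V/def2-TZVP//B3LYP-D3(BJ)/def2-SVP in the gas phase was 2.4 kcal/mol too high.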